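Notes to self on this one. Start at the reactant end of the path, before any bond has started to change: two separate molecules, nothing joined yet. The reaction as drawn is `C/[CH:6]=[N+:5](/C)[O-:2].N#CC[N:9]=[CH2:7]>>C[C@H:6]1[N:5](C)[O:2][CH2:7][N:9]1CC#N`. The step drawn here, read from left to right, is a 1,3-dipolar cycloaddition of a nitrone to an imine.

Nitrone side. C6 is the carbon of the C6-N5 double bond, and it carries a methyl group and one hydrogen. N5 carries another methyl group and O2. The formal plus charge is drawn on N5 and the formal minus charge on O2. The three atoms to keep in mind here run O2, N5, C6, and the two ends of that chain, O2 and C6, are the atoms that pick up new partners.

Imine side. The double bond is N9-C7. C7 is a bare methylene end: two hydrogens and no other group. N9 carries a cyanomethyl group, so a methylene sits right next to N9 and the cyano group is attached to that methylene. The cyano group itself has no bond on the list of changes.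

Now the pairing, read straight from the product. C6-N9 forms, joining the carbon with the methyl group to the nitrogen with the cyanomethyl group. O2-C7 forms, joining the nitrone oxygen to the unsubstituted methylene carbon. Those are the two new bonds, and no drawn bond breaks outright. C6-N5 drops to a single bond. N9-C7 drops to a single bond. N5-O2 is a single line in both drawings, but the formal charges on N5 and O2 are gone in the product.

Walk around the product to check the connections: C6, N5, O2, C7, N9, and back to C6, a five-membered ring with two carbons and three heteroatoms. C6 now lies between N5 and N9 and still has its methyl group and hydrogen, and it is drawn with a defined configuration. C7 lies between O2 and N9 as a ring methylene. N5 keeps its methyl group and N9 keeps its cyanomethyl group.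

At the saddle point the reacting atoms form a ring of five atoms, and the shape is exo.

A bond's progress is the share made of its change in Wiberg bond order from end to end of the path; the energies, electronic, in the gas phase, at B3LYP-D3(BJ)/def2-SVP, count from the complex of the two partners. This step's barrier is 20.6 kcal/mol and its reaction energy -11.2 kcal/mol. At the saddle point C6-N9 measures 2.16 Å (bond order 0.37) and O2-C7 measures 1.86 Å (bond order 0.52). There the two forming bonds have come 45% of their way on the mean; in its class, 39 steps computed alike, the median is 44% and eight of ten lie between 39% and 47%: this step lies inside that span. Up to a reaction energy of -12.6 kcal/mol, their median, these steps make up the more downhill half, with saddle points at a median of 43%; the other half at 46%: in this class the bonds have come less far at the saddle points of the more downhill steps; this step is of the less downhill half. Three classes computed alike, in the order of their median reaction energies, each with that median and with the median of how far the bonds have come at its saddle points: 258 steps of the kind a 1,3-dipolar cycloaddition of an azomethine ylide to an alkene: -43.0 kcal/mol, 27%; this step's own class, 39 steps: -12.6 kcal/mol, 44%; 51 steps of the kind a ring opening of an aziridine to an azomethine ylide: -1.2 kcal/mol, 58%. On a next step of this step's class allow for 5 points to either side of the class's median: eight of ten or more of its steps lie within that; less far the more downhill that next step is. At the more reliable ωB97M-V/def2-TZVP the median reaction energy for the 1,3-dipolar cycloaddition of an azomethine ylide to an alkene would be about -52 kcal/mol in place of -43.0 kcal/mol. At ωB97M-V/def2-TZVP the median reaction energy for the ring opening of an aziridine to an azomethine ylide would be about +7 kcal/mol in place of -1.2 kcal/mol, so over half of the steps counted for it are uphill, not downhill.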